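Start with the two sides as drawn: `CN(C)c1ccc(cc1)/C=C1\SC(=S)N([C@@H](C)[C:4](=O)[O-:2])C1=O.[CH3:7][Br:9]>>[CH3:7][O:2][C:4]([C@@H](N1C(S/C(=C\c2ccc(N(C)C)cc2)C1=O)=S)C)=O.[Br-:9]`. What sits on the reacting atoms? On the left you have the substrate, with the negative charge on O2 of a carboxylate group. C4, next to O2, carries a second oxygen and a carbon bearing a methyl group, a hydrogen and the ring nitrogen. That nitrogen belongs to a five-membered ring with a sulfur, a carbonyl group and a thiocarbonyl group, and a dimethylaminophenyl group hangs off the ring through a carbon-carbon double bond. The partner is the bromomethane, where C7 carries three hydrogens and Br9.

Which bonds have to change? O2-C7 forms and C7-Br9 breaks, and the bromine leaves as bromide. In kind, the step is a halide displacement at carbon by a carboxylate. Now put your questions to the transition state: how long is each of the two bonds there, and how do the three atoms line up?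

At the saddle point the calculation has lengths of 2.02 Å for O2-C7 and 2.39 Å for C7-Br9 at the saddle point. For comparison, look at the two outer pictures, with C7-Br9 of length 1.97 Å at the reactant end and O2-C7 measuring 1.45 Å at the path's product end. And the line of atoms? O2, C7 and Br9 make an angle O2-C7-Br9 of 176° at the saddle point.

What do the bond orders say? Here charges and Wiberg bond orders are those of GFN2-xTB. The transition state has O2-C7 with a bond order of 0.31 at the saddle and C7-Br9 with a bond order of 0.58. And the neighbouring bond at O2? That same structure has C4-O2 with a bond order of 1.41. Which partner gives electrons, then? In the calculation, the substrate has given up charge at the saddle point, and the bromomethane has taken up charge at the saddle point.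

Last question: how high does the barrier lie? OrbMol v2 (a neural network potential) supplied the structures and energies. For the energies, gas-phase electronic energy is meant, counted from the two partners' complex, except where stated. For this step the calculation returns a 13.6 kcal/mol barrier. A single starting conformer underlies the barrier. The potential was fitted to ωB97M-V with def2-TZVPD.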